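Take the diene `C=CC(=C)OC` and the aldehyde `CC(=O)OCC=O`, and look at what sits on the atoms that are going to react. With its labels, the whole change is drawn as `CO[C:3]([CH:9]=[CH2:8])=[CH2:2].CC(=O)OC[CH:4]=[O:1]>>CO[C:3]1=[CH:9][CH2:8][O:1][C@H:4](COC(C)=O)[CH2:2]1`. What do you see at the aldehyde? C4 bears one hydrogen and the acetoxymethyl group, and O1 is bonded to C4 alone. On the diene, C2 and C8 are the two methylene ends, C9 carries one hydrogen, and C3 carries the methoxy group.

Which bonds change? Two bonds form, C2-C4 and C8-O1. C4-O1 drops to a single bond, as do C2-C3 and C9-C8, and C3-C9 rises to a double bond. The product is a ring of six atoms with one oxygen in it, `CO[C:3]1=[CH:9][CH2:8][O:1][C@H:4](COC(C)=O)[CH2:2]1`, and the acetoxymethyl group stays on C4 as a side chain.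

What differs from member to member? Only the group on C3. The aldehyde is the same throughout, and the other three dienes are `[CH2:8]=[CH:9][C:3](=[CH2:2])C`, `[CH2:8]=[CH:9][C:3](=[CH2:2])Br` and `[CH2:8]=[CH:9][C:3](=[CH2:2])F`, the methyl, bromo and fluoro members. Notice where the varied group stands. It sits on neither atom that takes a new bond, but C3 is bonded directly to C2, the atom that gains the new bond to C4. You can sort the four by the atom attached to C3: oxygen in the methoxy member, carbon in the methyl member, and a halogen in the bromo and fluoro members.

What would you forecast from these drawings alone? The forecaster reasoned that the aldehyde would be the electron-poor side and the diene the electron-rich one. It argued that the barrier should fall with a better donor on C3 and should rise with a group that withdraws electrons from the diene. The forecaster judged that methoxy would be the strongest donor and would give the lowest barrier. Methyl was thought to be a weak donor, and it should come next. The two halogens should withdraw inductively and should donate only weakly. The forecaster reasoned that fluorine would pull hardest and would leave its diene the most deactivated. The forecaster thought that the larger lone pairs of bromine would offset part of that pull (mistaking their size for an advantage, when fluorine is in fact the better π donor), and that the bromo member's barrier would sit between those of the methyl and fluoro members.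

How high are the barriers, then? The setting, unless another is named: electronic energy, ωB97M-V/def2-TZVP//B3LYP-D3(BJ)/def2-SVP, the gas phase, with a barrier measured from the separated molecules. The blind forecast that the barriers would rise in the order the methoxy member, the methyl member, the bromo member and the fluoro member holds as far as the calculation tells them apart: in rising order of the barrier in electronic energy above the separated molecules at ωB97M-V/def2-TZVP//B3LYP-D3(BJ)/def2-SVP in the gas phase: the methoxy member, 21.1 kcal/mol; the fluoro member, 22.6 kcal/mol, and the methyl member, 22.8 kcal/mol, and the bromo member, 22.9 kcal/mol, about the same. Over the whole series the calculation finds a range of 1.8 kcal/mol between the lowest and the highest value of the barrier in electronic energy above the separated molecules at ωB97M-V/def2-TZVP//B3LYP-D3(BJ)/def2-SVP in the gas phase in the series.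

Does the reaction energy go along with the barrier? Start with the methoxy diene, which comes with a reaction energy of -28.3 kcal/mol in electronic energy between the separate, relaxed molecules of the two sides at ωB97M-V/def2-TZVP//B3LYP-D3(BJ)/def2-SVP in the gas phase for the methoxy member. Beside it stands a reaction energy of -28.5 kcal/mol in electronic energy between the separate, relaxed molecules of the two sides at ωB97M-V/def2-TZVP//B3LYP-D3(BJ)/def2-SVP in the gas phase for the methyl member. Turning to the halogens, you meet a reaction energy of -29.3 kcal/mol in electronic energy between the separate, relaxed molecules of the two sides at ωB97M-V/def2-TZVP//B3LYP-D3(BJ)/def2-SVP in the gas phase for the bromo member. The remaining diene has a reaction energy of -27.7 kcal/mol in electronic energy between the separate, relaxed molecules of the two sides at ωB97M-V/def2-TZVP//B3LYP-D3(BJ)/def2-SVP in the gas phase for the fluoro member.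

Now look inside the transition states, where the two new bonds are still being made. By bond order is meant the Wiberg bond order in the IAO basis, by charge the IAO charge, at B3LYP-D3(BJ)/def2-SVP. Where on the path does each member stand? The transition state of the methoxy member is early, and the transition state of the methyl member is central. Among the halogens, the transition state of the bromo member is central, and the transition state of the fluoro member is central.

Take C2-C4 next, the bond that joins the diene to the aldehyde carbon. C2-C4 has covered 53% of the way to its product bond order at the transition state of the methoxy member. In the same structure, C2-C4 is further along than C8-O1 at the transition state of the methoxy member. For the other three dienes, C2-C4 has covered 47% of the way to its product bond order at the transition state of the methyl member, C2-C4 has covered 47% of the way to its product bond order at the transition state of the bromo member, and C2-C4 has covered 48% of the way to its product bond order at the transition state of the fluoro member. And the other new bond? In rising order of the share of its change in bond order that C8-O1 has made at the transition state: the methoxy member, 23%; the methyl member, 33%, and the bromo member, 35%, and the fluoro member, 35%, about the same.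

What about the charges on the atoms that meet? Go to C2, where the varied group is one atom away. There the calculation has -0.32 e on C2 at the transition state of the methoxy member and -0.30 e on C2 at the transition state of the methyl member. The halogen dienes carry -0.30 e on C2 at the transition state of the bromo member and -0.33 e on C2 at the transition state of the fluoro member. One atom remains, O1, which takes the new bond to C8. In rising order of the charge on O1 at the transition state: the methoxy member, -0.51 e; the fluoro member, -0.46 e, and the methyl member, -0.46 e, and the bromo member, -0.45 e, about the same.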